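Look at the two sides before anything else: `CO/[CH:2]=[CH:4]/CCC/[CH:9]=[C:8](\C(F)(F)F)[CH:3]=[CH2:7]>>CO[C@H:2]1[CH2:7][CH:3]=[C:8](C(F)(F)F)[C@H:9]2CCC[C@@H:4]21`. What sits on the reacting atoms? C2 carries a methoxy group and is double-bonded to C4. C4 is tied through a chain of three methylene groups to C9. C9 is double-bonded to C8, and C8 carries the trifluoromethyl group. C8 is joined by a single bond to C3, and C3 is double-bonded to C7, a methylene end.

As drawn, from left to right, this step is an intramolecular Diels-Alder reaction.

Which bonds change? You can read that off the drawing. C7-C2 forms and C9-C4 forms. C2-C4 drops to a single bond, C8-C9 drops to a single bond, C7-C3 drops to a single bond, and C3-C8 rises to a double bond. The product has a six-membered ring of C2, C7, C3, C8, C9 and C4, fused to a five-membered ring through C4 and C9.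

The saddle point and the minima on both sides were optimised at B3LYP-D3(BJ)/def2-SVP. At the saddle point the ring fusion is trans. Every other level here is a single point on those same geometries. How high is the barrier at the geometry's own level? And what does each other level do to that number? You take the shifts before the barriers, and you need the convention before either.

Energies are given in electronic energy at B3LYP-D3(BJ)/def2-SVP in the gas phase, unless something else is named, and a barrier is counted from the reactant at its lowest located minimum.

Begin with a change of basis set alone: in electronic energy in the gas phase, the change from B3LYP-D3(BJ)/def2-SVP to B3LYP-D3(BJ)/6-31G(d)//B3LYP-D3(BJ)/def2-SVP moves the barrier, counted from the reactant at its lowest located minimum, by 0.0 kcal/mol, which counts as about the same. Now a new functional and a new basis set at once: in electronic energy in the gas phase, the change from B3LYP-D3(BJ)/def2-SVP to M06-2X/def2-TZVP//B3LYP-D3(BJ)/def2-SVP raises the barrier, counted from the reactant at its lowest located minimum, by 5.3 kcal/mol. Here is another change of both: in electronic energy in the gas phase, the change from B3LYP-D3(BJ)/def2-SVP to PBE0-D3(BJ)/def2-TZVP//B3LYP-D3(BJ)/def2-SVP moves the barrier, counted from the reactant at its lowest located minimum, by 0.8 kcal/mol, which counts as about the same. Then comes a new functional on the same basis set: in electronic energy in the gas phase, the change from B3LYP-D3(BJ)/def2-SVP to ωB97X-D/def2-SVP//B3LYP-D3(BJ)/def2-SVP raises the barrier, counted from the reactant at its lowest located minimum, by 3.6 kcal/mol. The last one changes functional and basis set both: in electronic energy in the gas phase, the change from B3LYP-D3(BJ)/def2-SVP to ωB97X-D/def2-TZVP//B3LYP-D3(BJ)/def2-SVP raises the barrier, counted from the reactant at its lowest located minimum, by 6.2 kcal/mol.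

What, then, are the barriers themselves, with the geometry's own level at the head of the series? The barrier in electronic energy above the reactant at its lowest located minimum in the gas phase, always with the saddle point and the minima on both sides as optimised at B3LYP-D3(BJ)/def2-SVP, comes to 22.3 kcal/mol at B3LYP-D3(BJ)/def2-SVP, 22.2 kcal/mol at B3LYP-D3(BJ)/6-31G(d), 27.6 kcal/mol at M06-2X/def2-TZVP, 21.5 kcal/mol at PBE0-D3(BJ)/def2-TZVP, 25.9 kcal/mol at ωB97X-D/def2-SVP and 28.5 kcal/mol at ωB97X-D/def2-TZVP.

Now the other end of the path: what energy separates reactant and product? You start from a -34.7 kcal/mol reaction energy in electronic energy between the separate, relaxed molecules of the two sides at B3LYP-D3(BJ)/def2-SVP in the gas phase. Then comes a -34.7 kcal/mol reaction energy in electronic energy between the separate, relaxed molecules of the two sides at B3LYP-D3(BJ)/6-31G(d)//B3LYP-D3(BJ)/def2-SVP in the gas phase. Next stands a -35.3 kcal/mol reaction energy in electronic energy between the separate, relaxed molecules of the two sides at M06-2X/def2-TZVP//B3LYP-D3(BJ)/def2-SVP in the gas phase. After that you read a -41.4 kcal/mol reaction energy in electronic energy between the separate, relaxed molecules of the two sides at PBE0-D3(BJ)/def2-TZVP//B3LYP-D3(BJ)/def2-SVP in the gas phase. Then you have a -42.4 kcal/mol reaction energy in electronic energy between the separate, relaxed molecules of the two sides at ωB97X-D/def2-SVP//B3LYP-D3(BJ)/def2-SVP in the gas phase. The series closes with a -37.9 kcal/mol reaction energy in electronic energy between the separate, relaxed molecules of the two sides at ωB97X-D/def2-TZVP//B3LYP-D3(BJ)/def2-SVP in the gas phase.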